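`COC(OC)[C@@H]1C[C@:3]2(C)[N:6]=[CH:8][C@H:9]1[N:2]=[N:5]2`

A: Start with the groups on the reacting atoms. C3 carries a methyl group and a ring methylene, and it is bonded to N5 and N6. C9 carries one hydrogen and is bonded to N2, to C8 and to the ring carbon that bears the dimethoxymethyl group. The reaction as drawn is `COC(OC)[C@@H]1C[C@:3]2(C)[N:6]=[CH:8][C@H:9]1[N:2]=[N:5]2>>COC(OC)[C@@H]1C[C:3](C)=[N:6][CH:8]=[CH:9]1.[N:2]#[N:5]`.

B: Which bonds have to change between the two sides?

A: C3-N5 breaks and N2-C9 breaks, and the two nitrogens leave as dinitrogen, with N2-N5 rising to a triple bond. In the remaining ring, C3-N6 rises to a double bond, C9-C8 rises to a double bond, and C8-N6 drops to a single bond.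

A: The step drawn here, read from left to right, is a retro-Diels-Alder loss of dinitrogen from the bicyclic adduct of an azine and an alkene.

B: Then the open points are these. How high is the saddle point between the two sides? How far does that figure move with the kind of energy, the method and the medium? Where does the path end?

A: Begin with the bare electronic energy. The level is ωB97M-V/def2-TZVP//B3LYP-D3(BJ)/def2-SVP in the gas phase and the energies are given in electronic energy, unless something else is named; a barrier is counted from the reactant at its lowest located minimum. The calculation finds a barrier in electronic energy above the reactant at its lowest located minimum at ωB97M-V/def2-TZVP//B3LYP-D3(BJ)/def2-SVP in the gas phase that comes to 10.4 kcal/mol.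

B: And with zero-point energy?

A: That version of the step has a barrier in electronic energy with zero-point energy above the reactant at its lowest located minimum at ωB97M-V/def2-TZVP//B3LYP-D3(BJ)/def2-SVP in the gas phase that comes to 8.6 kcal/mol.

B: Enthalpy?

A: Here the step shows a barrier in enthalpy above the reactant at its lowest located minimum at ωB97M-V/def2-TZVP//B3LYP-D3(BJ)/def2-SVP in the gas phase that comes to 8.9 kcal/mol.

B: Now free energy.

A: The same saddle point has a barrier in free energy (harmonic, 1 atm) above the reactant at its lowest located minimum at ωB97M-V/def2-TZVP//B3LYP-D3(BJ)/def2-SVP in the gas phase that comes to 8.2 kcal/mol.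

B: What is the treatment of low modes after Grimme?

A: Each vibration's entropy is placed between that of a harmonic oscillator and that of a free rotor, the softer the vibration the closer to the rotor, while zero-point energy and enthalpy stay harmonic. With that treatment the step has a barrier in free energy (low modes after Grimme, 1 atm) above the reactant at its lowest located minimum at ωB97M-V/def2-TZVP//B3LYP-D3(BJ)/def2-SVP in the gas phase that comes to 8.3 kcal/mol.

B: And the standard state?

A: The two remaining entries are a barrier in free energy (harmonic, 1 M) above the reactant at its lowest located minimum at ωB97M-V/def2-TZVP//B3LYP-D3(BJ)/def2-SVP in the gas phase that comes to 8.2 kcal/mol and a barrier in free energy (low modes after Grimme, 1 M) above the reactant at its lowest located minimum at ωB97M-V/def2-TZVP//B3LYP-D3(BJ)/def2-SVP in the gas phase that comes to 8.3 kcal/mol.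

B: Keep the structures and change the method. What comes out?

A: With the saddle point and the minima on both sides kept as optimised at B3LYP-D3(BJ)/def2-SVP, the barrier in electronic energy above the reactant at its lowest located minimum in the gas phase comes to 7.0 kcal/mol at B3LYP-D3(BJ)/def2-SVP, 9.8 kcal/mol at M06-2X/6-31G(d), 10.4 kcal/mol at PBE0-D3(BJ)/def2-SVP, 9.6 kcal/mol at PBE0-D3(BJ)/def2-TZVP and 10.4 kcal/mol at ωB97M-V/def2-TZVP.

B: Counted against the method of the geometry?

A: In electronic energy in the gas phase, the change from B3LYP-D3(BJ)/def2-SVP to M06-2X/6-31G(d)//B3LYP-D3(BJ)/def2-SVP raises the barrier, counted from the reactant at its lowest located minimum, by 2.8 kcal/mol. In electronic energy in the gas phase, the change from B3LYP-D3(BJ)/def2-SVP to PBE0-D3(BJ)/def2-SVP//B3LYP-D3(BJ)/def2-SVP raises the barrier, counted from the reactant at its lowest located minimum, by 3.4 kcal/mol. In electronic energy in the gas phase, the change from B3LYP-D3(BJ)/def2-SVP to PBE0-D3(BJ)/def2-TZVP//B3LYP-D3(BJ)/def2-SVP raises the barrier, counted from the reactant at its lowest located minimum, by 2.6 kcal/mol.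

B: What do the continuum models do to the saddle point?

A: For acetonitrile, going from the gas phase to a conductor-like polarizable continuum model of acetonitrile at B3LYP-D3(BJ)/def2-SVP, in electronic energy, raises the barrier, counted from the reactant at its lowest located minimum, by 1.7 kcal/mol, and going from the gas phase to the SMD (solvation model based on density) continuum model of acetonitrile at B3LYP-D3(BJ)/def2-SVP, in electronic energy, raises the barrier, counted from the reactant at its lowest located minimum, by 2.1 kcal/mol. For toluene, going from the gas phase to a conductor-like polarizable continuum model of toluene at B3LYP-D3(BJ)/def2-SVP, in electronic energy, moves the barrier, counted from the reactant at its lowest located minimum, by 0.9 kcal/mol, which counts as about the same, and going from the gas phase to the SMD (solvation model based on density) continuum model of toluene at B3LYP-D3(BJ)/def2-SVP, in electronic energy, moves the barrier, counted from the reactant at its lowest located minimum, by 1.0 kcal/mol, which counts as about the same.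

B: Where does the step lead?

A: The step has a reaction energy in electronic energy between the minima at the two ends of the path at ωB97M-V/def2-TZVP//B3LYP-D3(BJ)/def2-SVP in the gas phase that comes to -36.1 kcal/mol. The path shows a reaction energy in electronic energy between the minima at the two ends of the path at B3LYP-D3(BJ)/def2-SVP in the gas phase that comes to -34.1 kcal/mol.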